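The forecaster saw the drawn structures and the bonds that change; it saw no number of the calculation. The step as drawn is `C/[N+:9]([CH2-:6])=[CH:1]/[C:8](C)=[O:2].Br[C:7]#[CH:4]>>C[N:9]1[CH2:6][CH:4]=[C:7](Br)[C@H:1]1[C:8](C)=[O:2]`. The step drawn here, read from left to right, is a 1,3-dipolar cycloaddition of an azomethine ylide to an alkyne. Partner A is `[CH2-:6]/[N+:9](C)=[CH:1]\[C:8](C)=[O:2]`, which bears C1, O2, C6, C8 and N9, and partner B is `[CH:4]#[C:7]Br`, which bears C4 and C7. In partner A, N9 carries a methyl group, stands double-bonded to C1 and is single-bonded to C6, a methylene end. The formal positive charge sits on N9 and the formal negative charge on C6. C1 bears one hydrogen and the acetyl group, whose carbonyl is C8-O2. In partner B, C7 carries the bromine and C4 carries a hydrogen, with a triple bond between them. Two bonds form, C1-C7 and C6-C4. The product is a five-membered ring of four carbons and one nitrogen, with the bromine on a carbon-carbon double bond and the acetyl group on a ring carbon next to the nitrogen.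

From these structures the forecaster reasoned that C6 would be the more nucleophilic end of the ylide. It thought that the acetyl group would draw electron density out of C1. The forecaster judged that C4 would be the open end of the alkyne and that the bromine on C7 would stabilise developing charge. It concluded that C6-C4 would be the shorter forming bond at the transition state and that C1-C7 would be the longer one. The forecaster assumed that the ylide would lie high in energy. It argued that the bromine would make the alkyne a reasonable acceptor. It reasoned that the ketone would keep the orbital gap small. The forecaster guessed a barrier from these points. It inferred that a strongly exothermic step would have an early transition state with long forming bonds.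

In the calculation, the path runs in one stage. For the energies that come next, what follows is electronic energy at ωB97M-V/def2-TZVP on geometries from B3LYP-D3(BJ)/def2-SVP in the gas phase wherever nothing else is named, with each barrier counted from the separated molecules. For the climb to the saddle point, the calculation gives a 5.2 kcal/mol barrier in electronic energy above the separated molecules at ωB97M-V/def2-TZVP//B3LYP-D3(BJ)/def2-SVP in the gas phase. The blind forecast of 12.0 kcal/mol for the barrier in electronic energy above the separated molecules at ωB97M-V/def2-TZVP//B3LYP-D3(BJ)/def2-SVP in the gas phase was 6.8 kcal/mol too high. Across the whole step the computed figure is a reaction energy in electronic energy between the separate, relaxed molecules of the two sides at ωB97M-V/def2-TZVP//B3LYP-D3(BJ)/def2-SVP in the gas phase that comes to -77.7 kcal/mol.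

What does the saddle point cost each partner? The electronic distortion energy of partner B at B3LYP-D3(BJ)/def2-SVP in the gas phase, 9.3 kcal/mol, is larger than that of partner A, 6.4 kcal/mol. Against that cost stands an electronic interaction energy of -14.2 kcal/mol between the two distorted partners at the transition state at B3LYP-D3(BJ)/def2-SVP in the gas phase. The separated partners have frontier orbitals to compare. Partner A brings the HOMO of partner A at -5.2 eV at B3LYP-D3(BJ)/def2-SVP and the LUMO of partner A at -1.3 eV at B3LYP-D3(BJ)/def2-SVP. Partner B brings the HOMO of partner B at -7.4 eV at B3LYP-D3(BJ)/def2-SVP and the LUMO of partner B at 0.0 eV at B3LYP-D3(BJ)/def2-SVP. The gap from the HOMO of partner B to the LUMO of partner A at B3LYP-D3(BJ)/def2-SVP, 6.2 eV, is larger than the gap from the HOMO of partner A to the LUMO of partner B at B3LYP-D3(BJ)/def2-SVP, 5.2 eV.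

Now the geometry of the saddle point. The optimised structure has C1-C7 at 2.53 Å at the transition state. The forecast of 2.50 Å for C1-C7 was 0.03 Å too short, which counts as a hit. The other forming bond stands with C6-C4 at 2.43 Å. The forecast of 2.20 Å for C6-C4 was 0.23 Å too short. For scale, the path closes with C1-C7 at 1.52 Å at the product end of the path and C6-C4 at 1.51 Å.

How far have the bonds come at the saddle point? The bond orders are of Wiberg's kind, in the IAO basis, at B3LYP-D3(BJ)/def2-SVP. Inside partner B, the computed structure has a C7-C4 bond order of 2.61 at the transition state. Inside partner A, it has a C6-N9 bond order of 1.42, a C1-C8 bond order of 1.15 and a C8-O2 bond order of 1.70. Between the partners, the bond order of C1-C7 at the transition state, 0.18, and that of C6-C4, 0.22, are about the same. At the transition state, C6-C4 and C1-C7 are about equally far along. On average the two forming bonds stand at 20% of their change in bond order at the transition state, with a synchronicity of 0.91 at the transition state. The blind forecast that the transition state would be early holds: the transition state is early.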